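`C[N:6](C)[C:7](C)(O)[C:8]#[N:3]`

Four atoms carry every change in this step: N6, C7, C8 and N3, and at the saddle point they form a ring of four reacting atoms. What do the drawn structures say before any energy is asked for? The reactant `C[N:6](C)[C:7](C)(O)[C:8]#[N:3]` has the dimethylamino nitrogen N6 on C7, the carbon that also bears a methyl group, a hydroxyl group and the cyano group made of C8 and N3. In the product `C[N:6](C)[C:8]1=[N:3][C:7]1(C)O` the amino group stands on C8. N6-C8 forms and C7-N6 breaks, so the amino group passes from one carbon to its neighbour. C7-N3 forms as well, and the nitrile nitrogen thereby closes a ring of three atoms in the product, made of C7, C8 and N3. The triple bond of the cyano group is drawn as a double bond afterwards.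

Structures alone give no height. What has to be fixed before a barrier means anything? A convention: energies are given in electronic energy at B3LYP-D3(BJ)/def2-SVP in the gas phase, unless something else is named, and a barrier is counted from the minimum at the reactant end of the path. The geometries of the saddle point and of the two minima beside it were optimised at B3LYP-D3(BJ)/def2-SVP, and every other level named below is a single point on those geometries.

How high is the climb at the geometry's own level? The calculation finds a 65.4 kcal/mol barrier in electronic energy above the minimum at the reactant end of the path at B3LYP-D3(BJ)/def2-SVP in the gas phase. Where does the product end of the path lie? The computed answer is a 15.1 kcal/mol reaction energy in electronic energy between the minima at the two ends of the path at B3LYP-D3(BJ)/def2-SVP in the gas phase.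

A sceptic now asks what that number owes to the level chosen. What does the barrier look like with the same basis set and the dispersion term left off? The single points yield a 64.8 kcal/mol barrier in electronic energy above the minimum at the reactant end of the path at B3LYP/def2-SVP//B3LYP-D3(BJ)/def2-SVP in the gas phase, and beside it stands a 12.7 kcal/mol reaction energy in electronic energy between the minima at the two ends of the path at B3LYP/def2-SVP//B3LYP-D3(BJ)/def2-SVP in the gas phase. How far apart are the two barriers? In the comparison, set against B3LYP-D3(BJ)/def2-SVP, B3LYP/def2-SVP//B3LYP-D3(BJ)/def2-SVP moves the barrier, counted from the minimum at the reactant end of the path, by 0.6 kcal/mol, which counts as about the same, both in electronic energy in the gas phase.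

The remaining level differs in both its parts. What does it make of the same saddle point? Here the result is a 70.7 kcal/mol barrier in electronic energy above the minimum at the reactant end of the path at ωB97M-V/def2-TZVP//B3LYP-D3(BJ)/def2-SVP in the gas phase, with an 18.2 kcal/mol reaction energy in electronic energy between the minima at the two ends of the path at ωB97M-V/def2-TZVP//B3LYP-D3(BJ)/def2-SVP in the gas phase. And the distance from the geometry's own level? Set against B3LYP-D3(BJ)/def2-SVP, ωB97M-V/def2-TZVP//B3LYP-D3(BJ)/def2-SVP raises the barrier, counted from the minimum at the reactant end of the path, by 5.3 kcal/mol, both in electronic energy in the gas phase.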